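Bonds to make and bonds to lose order, all by label, starting from the drawing: `C=CC[N+:2](=[CH2:1])[O-:5].N#CC[CH:7]=[CH2:4]>>C=CC[N:2]1[CH2:1][C@H:7](CC#N)[CH2:4][O:5]1`. As drawn, from left to right, this step is a 1,3-dipolar cycloaddition of a nitrone to an alkene.

C1-C7 and O5-C4 are the two bonds that form, and neither exists in the drawn reactants. Nothing is drawn as broken outright. C1-N2 drops to a single bond. C7-C4 drops to a single bond as well. N2-O5 is drawn as a single bond on both sides of the arrow.

Now what sits at these atoms. The nitrone is the left-hand molecule. N2 carries the formal plus charge and O5 the formal minus charge. N2 also bears an allyl group, and C1 is a methylene end with two hydrogens. That allyl group has a carbon-carbon double bond of its own, outside the labelled atoms, and it is still there in the product. The alkene is the right-hand molecule, with C4 as its methylene end and C7 bearing one hydrogen and a cyanomethyl group. The cyano group is also untouched in the drawn product.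

New in the product is a ring of five atoms, running N2, C1, C7, C4, O5 and back to N2, with no formal charges left on N2 or O5. C7 now bears the cyanomethyl group inside a drawn stereocentre, and the allyl group stays on the ring nitrogen.

The transition state of this step is endo, and at the saddle point the reacting atoms form a ring of five atoms.

The geometries come from B3LYP-D3(BJ)/def2-SVP; the barriers, electronic energies in the gas phase, count from the separated molecules. Between B3LYP-D3(BJ)/def2-SVP and B3LYP-D3(BJ)/def2-TZVP this step's barrier moves by +5.0 kcal/mol: from 6.2 kcal/mol to 11.2 kcal/mol. The class's own record, 299 steps computed alike: a median move of +5.5 kcal/mol, eight of ten from +4.3 kcal/mol to +6.6 kcal/mol: this step lies inside that span. What to allow for on a next step of this class computed alike: 1.2 kcal/mol around the barrier at B3LYP-D3(BJ)/def2-SVP with the class's median added, as in eight of ten or more of these steps. Tried on this step: 11.7 kcal/mol expected, 11.2 kcal/mol found at B3LYP-D3(BJ)/def2-TZVP: off by 0.5 kcal/mol, inside the allowance.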